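`CS[C:4]1=[C:2](C)[C@@H:11]2[CH:10]=[C:5](C)[C@H:9]1[O:7][C:6]2=O>>CS[c:4]1[cH:9][c:5](C)[cH:10][cH:11][c:2]1C.O=[C:6]=[O:7]`

`C[C:5]1=[CH:10][C@@H:11]2[C:6](=O)[O:7][C@H:9]1[C:4](C(F)(F)F)=[C:2]2C>>C[c:5]1[cH:10][cH:11][c:2](C)[c:4](C(F)(F)F)[cH:9]1.O=[C:6]=[O:7]`

Taken from left to right as drawn, the one reaction is a retro-Diels-Alder loss of carbon dioxide from the bicyclic adduct of a 2-pyrone and an alkyne and so is the other.

What the methylthio member and the trifluoromethyl member share is one skeleton. Each left-hand side is a single bicyclic molecule: a six-membered carbon ring with two double bonds, a methyl group on each of two ring carbons, and a cyclic ester bridge across the ring. In the labels of the drawing, the ring runs C2, C4, C9, C5, C10, C11; C2-C4 and C10-C5 are its double bonds, C2 and C5 bear the methyl groups, and the bridge links C9 through O7 and C11 through C6, with C6 a carbonyl carbon. Each right-hand side holds two molecules: carbon dioxide, made up of C6, O7 and the carbonyl oxygen, and a benzene ring built from the ring carbons. C11-C6 and C9-O7 are gone on the right. No pair of atoms unbonded on the left is bonded on the right. O7-C6 rises to a double bond; C11-C10, C11-C2, C5-C9 and C9-C4 gain double-bond character, and C10-C5 and C2-C4 are bonds of the benzene ring. The one group changed stands on C4: a methylthio group, bonded through sulfur, in the methylthio member, and a trifluoromethyl group, bonded through carbon, in the trifluoromethyl member. On the left-hand side C4 is a doubly bonded ring carbon next to C9, an end of the breaking bond C9-O7, and C2 separates it from C11, an end of C11-C6. On the right-hand side C4 is a carbon of the benzene ring bearing the group, with C2 and C9 as its ring neighbours.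

The structures of reactants and products were optimised once, in the gas phase, and both media use them; the reaction energies compared are electronic ones, from the single level B3LYP-D3(BJ)/def2-SVP; two reaction energies within 1.0 kcal/mol of each other are too close to call; otherwise the more negative one is named as the lower; a reaction energy is, for both members, the difference between the separate, relaxed molecules of the two sides, left-hand side subtracted from right-hand side.

The methylthio member has a reaction energy of -42.4 kcal/mol in the gas phase, the trifluoromethyl member one of -43.9 kcal/mol: the trifluoromethyl member is lower in reaction energy by 1.5 kcal/mol.

In a conductor-like polarizable continuum model of acetonitrile, -39.9 kcal/mol is computed as the reaction energy of the methylthio member, -40.6 kcal/mol as that of the trifluoromethyl member, 0.7 kcal/mol from each other: no lower member is named.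

The trifluoromethyl member's reaction energy less the methylthio member's equals the energy of an exchange on paper, in which the trifluoromethyl member's reaction runs forwards and the methylthio member's backwards.

From the gas phase to the conductor-like model of acetonitrile, +2.5 kcal/mol is the shift of the methylthio member's reaction energy and +3.3 kcal/mol that of the trifluoromethyl member's: the difference goes from -1.5 kcal/mol to -0.7 kcal/mol, a change of 0.8 kcal/mol.

For this class the count runs over 326 pairs, which draw on 245 reactions: by size, reaction energies shift by 3.1 kcal/mol in the median and differences change by 0.3 kcal/mol; eight in ten differences change by no more than 0.5 kcal/mol; a lower member can be named in the gas phase in 247 pairs: in the conductor-like model of acetonitrile the same member is lower in 234, the other in none, and the call is too close in 13; this pair is part of that count.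

Looking ahead to the next pair of this class, take the difference as it stands in the gas phase and use that value in the conductor-like model of acetonitrile: eight pairs out of ten stay within 0.5 kcal/mol; in 234 of the 247 ranked pairs the lower member stays the same; one reaction energy alone shifts by 3.1 kcal/mol in the median, at least double the 0.3 kcal/mol of a difference; the counts compare one setting with the other and give no verdict on the continuum model.

In this pair the difference changes by 0.8 kcal/mol, outside the rule's 0.5 kcal/mol; and a ranking is possible in the gas phase (the trifluoromethyl member lower) but not in the conductor-like model of acetonitrile.

How often such an estimate holds was counted on some computed cases of the class; for further cases it may hold less often.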